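The forecaster's first thought goes to the step as drawn: `Clc1cccc([C:7]2=[CH:10][CH2:8][CH:9]=[CH:4][CH2:6]2)c1>>Clc1cccc(-[c:7]2[cH:10][cH:8][cH:9][cH:4][cH:6]2)c1.[H][H]`. The step drawn here, read from left to right, is a loss of dihydrogen from a cyclohexa-1,4-diene to an arene. The forecaster reasoned that the two ring hydrogens would leave together in one cyclic movement of electrons. The ring of the reactant has six members. Its two saturated carbons, C6 and C8, stand opposite each other, and C6 bears H6 while C8 bears H8. The ring double bonds are C7-C10 and C4-C9, and the chlorophenyl group stands on C7, the neighbour of C6. The bonds C6-H6 and H8-C8 break, and H8-H6 forms.

The forecaster argued that the barrier would come from the two strong carbon-hydrogen bonds. These would have to be largely broken before the new ring and the new hydrogen-hydrogen bond could pay anything back. The chlorophenyl group was thought to be a small perturbation on that climb. It might lower the barrier slightly through extra delocalisation. It might also leave C6-H6 marginally more advanced than H8-C8, but the two lengths should stay close. The forecaster pictured both carbon-hydrogen distances clearly stretched and the hydrogen-hydrogen distance already short. The forecaster concluded that bond breaking and bond making would balance, and that the transition state would be neither early nor late.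

The height of the climb is the question that comes up now. The level is ωB97M-V/def2-TZVP//B3LYP-D3(BJ)/def2-SVP in the gas phase and the energies are given in enthalpy, unless something else is named; a barrier is counted from the minimum at the reactant end of the path. The barrier in enthalpy above the minimum at the reactant end of the path in the gas phase, always with the saddle point and the minima on both sides as optimised at B3LYP-D3(BJ)/def2-SVP, comes to 41.1 kcal/mol at B3LYP-D3(BJ)/def2-SVP, 41.3 kcal/mol at B3LYP-D3(BJ)/def2-TZVP, 40.8 kcal/mol at PBE0-D3(BJ)/def2-TZVP, 46.1 kcal/mol at ωB97X-D/6-311+G(d,p) and 44.4 kcal/mol at ωB97M-V/def2-TZVP. The blind forecast of 43.0 kcal/mol for the barrier in enthalpy above the minimum at the reactant end of the path at ωB97M-V/def2-TZVP//B3LYP-D3(BJ)/def2-SVP in the gas phase was 1.4 kcal/mol too low, which counts as a hit.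

The medium is the next question. Going from the gas phase to the SMD (solvation model based on density) continuum model of acetonitrile at B3LYP-D3(BJ)/def2-SVP, in electronic energy, moves the barrier, counted from the reactant at its lowest located minimum, by 0.0 kcal/mol, which counts as about the same. Going from the gas phase to the SMD (solvation model based on density) continuum model of toluene at B3LYP-D3(BJ)/def2-SVP, in electronic energy, moves the barrier, counted from the reactant at its lowest located minimum, by 0.1 kcal/mol, which counts as about the same. Over the whole step, the calculation arrives at a reaction energy in enthalpy between the minima at the two ends of the path at ωB97M-V/def2-TZVP//B3LYP-D3(BJ)/def2-SVP in the gas phase that comes to -5.2 kcal/mol.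

Attention now turns to the two bonds that break. At C8, the optimised structures have H8-C8 at 1.11 Å at the reactant end of the path and H8-C8 at 1.50 Å at the transition state. The forecast of 1.46 Å for H8-C8 was 0.04 Å too short, which counts as a hit. At C6, the corresponding pair is C6-H6 at 1.11 Å at the reactant end of the path and C6-H6 at 1.50 Å at the transition state. The forecast of 1.48 Å for C6-H6 was 0.02 Å too short, which counts as a hit. H8-C8 at the transition state, 1.50 Å, and C6-H6, 1.50 Å, are about the same. The bond between the two hydrogens shows H8-H6 at 1.03 Å at the transition state and H8-H6 at 0.76 Å at the product end of the path.

The saddle point itself has a single imaginary frequency of 1452i cm-1. Three bonds share the motion along that coordinate. H8-H6 makes up 48% of the stretching of the three forming and breaking bonds in the imaginary mode, H8-C8 makes up 25% of the stretching of the three forming and breaking bonds in the imaginary mode and C6-H6 makes up 27% of the stretching of the three forming and breaking bonds in the imaginary mode.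

The electronic side of the step needs a convention. Charges are IAO charges and bond orders are Wiberg bond orders in the IAO basis, at B3LYP-D3(BJ)/def2-SVP. The bond order of H8-C8 at the transition state, 0.46, and that of C6-H6, 0.47, are about the same. The new bond between the hydrogens has a bond order of 0.42 for H8-H6 at the transition state. At C8, the ring carries a bond order of 1.20 for C8-C10 and a bond order of 1.19 for C8-C9. At C6, it carries a bond order of 1.16 for C7-C6 and a bond order of 1.20 for C6-C4. The two bonds drawn double stand at a bond order of 1.63 for C10-C7 and a bond order of 1.70 for C4-C9.

The charges can be read atom by atom. The first hydrogen appears as H8 with a charge of 0.14 e at the reactant end of the path and H8 with a charge of 0.03 e at the transition state. The second appears as H6 with a charge of 0.13 e at the reactant end of the path and H6 with a charge of 0.03 e at the transition state. Their carbons carry C8 with a charge of -0.24 e at the reactant end of the path and C8 with a charge of -0.15 e at the transition state, and then C6 with a charge of -0.25 e at the reactant end of the path and C6 with a charge of -0.16 e at the transition state.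

How do the bonds move along the path? The path runs in one stage, and along the path H8-C8 and C6-H6 change together. The three bonds share a synchronicity of 0.95 at the transition state. H8-C8 stands at 51% of its change in bond order at the transition state, C6-H6 stands at 50% of its change in bond order and H8-H6 stands at 42% of its change in bond order. On average the three forming and breaking bonds stand at 47% of their change in bond order. The blind forecast that the transition state would be central holds: the transition state is central.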